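Exam question: how high is the barrier of the step below, and how long is the forming bond at its transition state?

The step as drawn is `N1(C[C@H](O)CCO)C[C@@H]2N(/C1=N\[H])[C@H](C=C(C)C)C[CH:4]2.COC(=O)[CH:2]=[CH2:5]>>CC(C)=C[C@H]1N2[C@@H](CN(C[C@H](O)CCO)/C2=N/[H])[C@H:4]([CH2:5][CH:2]C(OC)=O)C1`. The drawing shows an attack of a carbon radical on an alkene bearing an acceptor group.

Begin with the structures. In the substrate, C4 is a ring carbon that carries one hydrogen and the unpaired electron; its ring neighbours are a methylene carbon and a methine carbon bonded to nitrogen. In the methyl acrylate, C5 is the methylene end of the alkene, and C2 is the alkene carbon that bears the ester group. One new bond appears in the product, C4-C5, and the drawn structures show no broken bond. C5-C2 drops to a single bond, and the unpaired electron is drawn on C2, beside the ester group.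

Two questions about geometry are open. How far apart are C4 and C5 in the transition structure? And what length does C5-C2 have there, set beside its length in the methyl acrylate?

The alkene of the methyl acrylate has C5-C2 measuring 1.33 Å at the start of the path. The calculation shows C4-C5 at 2.32 Å at the saddle point and C5-C2 at 1.35 Å in the transition structure. Next come C4-C5 at 1.54 Å in the path's last minimum and C5-C2 at 1.48 Å in the path's last minimum.

That leaves the energies: values are gas-phase free energy (low modes treated after Grimme, at 298 K and 1 atm), measured from the complex of both partners. The source of both geometries and energies is the neural network potential OrbMol v2. How high is the climb to the transition state? The step has a 7.8 kcal/mol barrier. And where does the step come out? The calculation gives a -23.6 kcal/mol reaction energy from start to end of the path. The barrier starts from one arrangement and conformer of the partners, and a lower one is not ruled out. The potential was fitted to ωB97M-V/def2-TZVPD.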